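What has to be made and broken in `C=C/[CH:3]=[C:6](c1ccc(C(F)(F)F)cc1)\[CH:1]=[CH:8]/[CH3:4]>>C=C[CH2:3]/[C:6](c1ccc(C(F)(F)F)cc1)=[CH:1]\[CH:8]=[CH2:4]`? H4-C3 is the new bond, and H4-C4 breaks. C4-C8 rises to a double bond and C1-C6 rises to a double bond, while C8-C1 drops to a single bond and C6-C3 drops to a single bond. Read off the drawing, the hydrogen H4 sits on the methyl carbon C4 on the left and on C3, the carbon that carries the vinyl group, on the right. C6, which bears the aryl ring with the trifluoromethyl group, lies in the chain between them.

As drawn, from left to right, this step is a [1,5]-sigmatropic hydrogen shift.

A careful reader asks what any barrier for this step rests on, so the structures come before the numbers. The saddle point and the minima on both sides were optimised at B3LYP-D3(BJ)/def2-SVP, and each other level below is a single point on those geometries. That leaves open questions. How high is the barrier at the level that produced the structures? How far does the number differ at each other level? What becomes of the reaction energy?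

Energies are given in electronic energy at B3LYP-D3(BJ)/def2-SVP in the gas phase, unless something else is named, and a barrier is counted from the reactant at its lowest located minimum.

For the climb from the reactant, the calculation gives this step a barrier of 37.7 kcal/mol in electronic energy above the reactant at its lowest located minimum at B3LYP-D3(BJ)/def2-SVP in the gas phase. Between the two sides of the step stands a 5.4 kcal/mol reaction energy in electronic energy between the separate, relaxed molecules of the two sides at B3LYP-D3(BJ)/def2-SVP in the gas phase.

What has to be known next is how much of this belongs to one functional. So keep the basis set and change the functional. The step then has a barrier of 35.9 kcal/mol in electronic energy above the reactant at its lowest located minimum at PBE0-D3(BJ)/def2-SVP//B3LYP-D3(BJ)/def2-SVP in the gas phase. For its two sides, the computed value is a 5.5 kcal/mol reaction energy in electronic energy between the separate, relaxed molecules of the two sides at PBE0-D3(BJ)/def2-SVP//B3LYP-D3(BJ)/def2-SVP in the gas phase. In electronic energy in the gas phase, the change from B3LYP-D3(BJ)/def2-SVP to PBE0-D3(BJ)/def2-SVP//B3LYP-D3(BJ)/def2-SVP lowers the barrier, counted from the reactant at its lowest located minimum, by 1.8 kcal/mol.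

And the basis set? With that functional and a different basis set, the step shows a barrier of 36.7 kcal/mol in electronic energy above the reactant at its lowest located minimum at PBE0-D3(BJ)/def2-TZVP//B3LYP-D3(BJ)/def2-SVP in the gas phase. The two sides are then separated by a 4.9 kcal/mol reaction energy in electronic energy between the separate, relaxed molecules of the two sides at PBE0-D3(BJ)/def2-TZVP//B3LYP-D3(BJ)/def2-SVP in the gas phase. In electronic energy in the gas phase, the change from B3LYP-D3(BJ)/def2-SVP to PBE0-D3(BJ)/def2-TZVP//B3LYP-D3(BJ)/def2-SVP moves the barrier, counted from the reactant at its lowest located minimum, by 1.0 kcal/mol, which counts as about the same.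

One check remains: a third functional on that same basis set. Here the step carries a barrier of 40.7 kcal/mol in electronic energy above the reactant at its lowest located minimum at ωB97M-V/def2-TZVP//B3LYP-D3(BJ)/def2-SVP in the gas phase. Its two sides come with a 3.7 kcal/mol reaction energy in electronic energy between the separate, relaxed molecules of the two sides at ωB97M-V/def2-TZVP//B3LYP-D3(BJ)/def2-SVP in the gas phase. In electronic energy in the gas phase, the change from B3LYP-D3(BJ)/def2-SVP to ωB97M-V/def2-TZVP//B3LYP-D3(BJ)/def2-SVP raises the barrier, counted from the reactant at its lowest located minimum, by 3.0 kcal/mol.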